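The forecaster pictured the reactant `N[CH:2]([C-:3]=[NH2+:4])[C:5](=O)O` as something other than a carbanion beside a protonated imine. It reasoned that the carbon C3 would behave as an amino-substituted carbene, kept bound by donation from the lone pair on N4. As drawn, the step moves the carboxylic acid group from one carbon to its neighbour. C5-C2 breaks and C5-C3 forms, and the product is `N/[CH:2]=[C:3](/[C:5](=O)O)[NH2:4]`. The three carbons C2, C3 and C5 make up the ring of three atoms at the transition state.

On the height of the barrier, the forecaster reasoned that the amino group on C3 should steady the carbene and so make the migration harder than in a bare carbene. It reasoned that the amino group on C2 would support positive character developing there as the old bond gave way. The carbonyl carbon C5 was thought to migrate readily, because its empty orbital could accept density from C3 while the old bond was only partly given up. The forecaster concluded that the barrier should lie above that of an unstabilised carbene but below that of an ordinary closed-shell rearrangement.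

On the geometry, the forecaster expected a strongly exothermic step, since the product would be a neutral, conjugated alkene bearing both amino groups and the acid. The forecaster inferred that the transition state should therefore be early. It expected the old bond to be only stretched and the new contact to be still long, with C5 expected to stay closer to its origin.

The geometry of the saddle point comes before any energy. The calculation gives C5-C2 at 1.52 Å at the reactant end of the path and C5-C3 at 1.46 Å at the product end of the path, the two ordinary bonds between which C5 travels. At the saddle point it gives lengths of 1.77 Å for C5-C3 and 1.72 Å for C5-C2 at the transition state. A word on terms: by bond order is meant the Wiberg bond order in the IAO basis, by charge the IAO charge, at B3LYP-D3(BJ)/def2-SVP. The calculation then gives a bond order of 0.55 for C5-C3 at the transition state and a bond order of 0.57 for C5-C2. As a gauge of position, on average the two forming and breaking bonds stand at 45% of their change in bond order. The bonds flanking the bridge carry a bond order of 1.40 for N4-C3 and a bond order of 1.20 for C2-C3. On the course of the path, along the path the bonds change in one stage.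

For the energies a convention is needed: unless something else is named, an energy here is an electronic energy at ωB97M-V/def2-TZVP on geometries from B3LYP-D3(BJ)/def2-SVP in the gas phase, and a barrier is counted from the minimum at the reactant end of the path. The calculation gives a reaction energy of -38.2 kcal/mol in electronic energy between the minima at the two ends of the path at ωB97M-V/def2-TZVP//B3LYP-D3(BJ)/def2-SVP in the gas phase. For the climb to the bridged arrangement it gives a barrier of 24.7 kcal/mol in electronic energy above the minimum at the reactant end of the path at ωB97M-V/def2-TZVP//B3LYP-D3(BJ)/def2-SVP in the gas phase.

The verdicts can now be taken item by item. On the energy, the blind forecast of 12.0 kcal/mol for the barrier in electronic energy above the minimum at the reactant end of the path at ωB97M-V/def2-TZVP//B3LYP-D3(BJ)/def2-SVP in the gas phase came out 12.7 kcal/mol too low. On the place of the saddle point along the path, the blind forecast that the transition state would be early does not hold: this is a central transition state. For the new contact, the blind forecast of 2.05 Å for C5-C3 at the transition state came out 0.28 Å too long. For the bond being given up, the forecast of 1.85 Å for C5-C2 came out 0.13 Å too long, which counts as a hit.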